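`C1CCN(C1)[CH2:1][C@@H:7]1[CH2:2][N:5]([CH2:6][CH2:3][N:4]1C(Cn1c(oc2c1cccc2)=O)=O)S(=O)(=O)c1ccccc1`

The part that moves is the ring N4-C3-C6-N5-C2-C7 of this molecule: `C1CCN(C1)[CH2:1][C@@H:7]1[CH2:2][N:5]([CH2:6][CH2:3][N:4]1C(Cn1c(oc2c1cccc2)=O)=O)S(=O)(=O)c1ccccc1`. N4 carries an acyl chain ending in a benzoxazolone ring, N5 carries a phenylsulfonyl group, and C7 carries C1, a methylene group bonded to the nitrogen of a pyrrolidine ring. The motion is a piperazine ring passing out of its chair. In the chair, C1 on C7 is axial. OrbMol v2 (a neural network potential) yielded both geometries and energies. A chair lies at the start and a twist-boat at the end.

The forecaster began with the ring nitrogens: N4, as an amide nitrogen, was taken to be planar through conjugation with its carbonyl, N5 was taken to be partly flattened by its sulfonyl group, and together they were thought to ease torsion at their ring bonds and leave the ring easier to distort than cyclohexane. The axial place of C1 seemed well earned, for an equatorial group on C7 would have clashed with the amide substituent on N4. Leaving the chair, the ring was pictured passing through an eclipsed, half-chair-like geometry around C3-C6 or C2-C7, with the amide staying planar and N5 adjusting its shape cheaply. The main cost was therefore placed in eclipsing at the carbon-carbon bonds, together with the pyrrolidinylmethyl arm pressing against the amide and sulfonyl groups. That arm was thought to rotate and stay pseudo-axial, while some attraction among the folded groups seemed likely to be lost in the twist-boat, though the side chains could largely follow. The forecaster settled on a barrier just under that of cyclohexane and on a twist-boat that was a real minimum, sitting a little lower above the chair than in cyclohexane.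

The calculation starts from the chair. The measure is gas-phase electronic energy, from the starting minimum, where nothing else is named. The ring makes a climb of 9.6 kcal/mol in electronic energy to the saddle point. A single starting conformer underlies the barrier. The forecast of 9.8 kcal/mol for the barrier in electronic energy was 0.2 kcal/mol too high. The step also carries a barrier of 9.8 kcal/mol in free energy at 298 K, low modes after Grimme. The potential stands in for ωB97M-V with def2-TZVPD. At the top the total pucker of the ring comes to 0.55 Å; it is 0.56 Å in the chair and 0.69 Å in the twist-boat. At the top the angle sum at N5 comes to 356°; it is about 345° in the chair and about 355° in the twist-boat. Counted from the start, the final form is 2.6 kcal/mol higher in electronic energy. The forecast of 5.5 kcal/mol for end minus start in electronic energy was 2.9 kcal/mol too high. The free energy of the step at 298 K comes to 3.0 kcal/mol. The ring then faces a barrier of 7.0 kcal/mol in electronic energy for the way back. The other chair lies beyond this step and was not calculated. A chair with an axial group need not be the lower of the ring's two chairs.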